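In `C[C:7]([C-:6](C#N)[N+:2](C1CCC1)=[CH2:3])=[O:5]>>C[C:7]1=[C:6](C#N)[N:2](C2CCC2)[CH2:3][O:5]1`, the methylene end C3 hangs on N2, and N2 also carries the cyclobutyl group and a formal positive charge. Next to N2 stands C6, with a formal negative charge and the cyano group. C6 is joined to C7, which bears the methyl group and a double bond to O5.

Which atoms have to meet? C3 and O5 stand at the two ends of a chain that runs through N2, C6 and C7, and the new bond is C3-O5. In the drawing of the product, N2-C3 drops to a single bond, C7-O5 drops to a single bond, and C6-C7 rises to a double bond. Both formal charges are gone. The drawn product holds a five-membered ring, and the cyano, methyl and cyclobutyl groups all stay on it. As drawn, from left to right, this step is a ring closure of an acyl azomethine ylide to a 4-oxazoline.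

That settles what changes in the drawing. Three questions remain open. How high does the saddle point lie between these two structures? From where is that height counted, and what becomes of it at other levels on the same geometries? And where does the step end?

The height comes first. The setting, unless another is named: electronic energy, ωB97M-V/def2-TZVP//B3LYP-D3(BJ)/def2-SVP, the gas phase, with a barrier measured from the reactant at its lowest located minimum. Closing C3-O5 takes a barrier of 7.3 kcal/mol above the reactant at its lowest located minimum, in electronic energy at ωB97M-V/def2-TZVP//B3LYP-D3(BJ)/def2-SVP in the gas phase.

Now the starting point. The drawn reactant is one molecule, and both ends of the new bond belong to it. What does the count look like from the path itself? Counted from there, the step has a barrier of 7.3 kcal/mol above the minimum at the reactant end of the path, in electronic energy at ωB97M-V/def2-TZVP//B3LYP-D3(BJ)/def2-SVP in the gas phase.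

What happens when the structures stay and the method of the energy changes? In this calculation, one set of structures, the saddle point and the minima on both sides as optimised at B3LYP-D3(BJ)/def2-SVP, gives a barrier in electronic energy above the reactant at its lowest located minimum in the gas phase of 8.9 kcal/mol at B3LYP-D3(BJ)/def2-SVP, 9.9 kcal/mol at M06-2X/6-31G(d), 7.9 kcal/mol at PBE0-D3(BJ)/def2-SVP, 8.0 kcal/mol at ωB97X-D/def2-TZVP and 7.3 kcal/mol at ωB97M-V/def2-TZVP.

One pair from that series can be set against each other directly, the level of the geometries and a second level. Here, with B3LYP-D3(BJ)/def2-SVP as the reference, ωB97X-D/def2-TZVP//B3LYP-D3(BJ)/def2-SVP moves the barrier, counted from the reactant at its lowest located minimum, by no more than 0.9 kcal/mol, in electronic energy in the gas phase: the two values count as about the same.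

The last question is where the ring closure ends. The geometry's own level gives a -3.7 kcal/mol reaction energy between the minima at the two ends of the path, in electronic energy at B3LYP-D3(BJ)/def2-SVP in the gas phase. The step has a -9.8 kcal/mol reaction energy between the minima at the two ends of the path, in electronic energy at ωB97M-V/def2-TZVP//B3LYP-D3(BJ)/def2-SVP in the gas phase.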